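`FC(F)(F)OC[C:2]#[CH:4].Cl[B:6](Cl)[Cl:8]>>FC(F)(F)OC/[C:2](=[CH:4]/[B:6](Cl)Cl)[Cl:8]`

`FC(F)C[C:2]#[CH:4].Cl[B:6](Cl)[Cl:8]>>FC(F)C/[C:2](=[CH:4]/[B:6](Cl)Cl)[Cl:8]`

Read from left to right, both reactions drawn here are of one class: each is a haloboration of an alkyne, boron and the halogen adding to one side over four centres.

In both reactions the reagent is boron trichloride, B6 with three chlorines on it, and the other partner is a terminal alkyne: C4 carries one hydrogen, C2 carries a methylene carbon, and C4-C2 is the triple bond. The bond changes are shared as well. C4-B6 forms, C2-Cl8 forms, and B6-Cl8 breaks, so one chlorine passes from boron to the inner alkyne carbon and the boron keeps its other two chlorines. C4-C2 is drawn as a double bond in the products. What differs is the group on the methylene carbon. In the trifluoromethoxy member that carbon carries an oxygen, and the oxygen carries a carbon with three fluorines. In the difluoromethyl member it carries a carbon with two fluorines and one hydrogen. Either way the changed group sits on neither C2 nor C4: the methylene carbon stands between it and C2, and none of its bonds forms or breaks. Each product is a chlorinated alkene, with Cl8 and the methylene carbon on C2, and the hydrogen and the dichloroboryl group on C4.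

Both kinds of energy rest on the geometries computed at B3LYP-D3(BJ)/def2-SVP, and the harmonic frequencies are computed there too; both members' barriers are counted from the separated molecules; the numbers compared are barriers at B3LYP-D3(BJ)/def2-SVP in the gas phase; no lower barrier is named where the two lie within 1.0 kcal/mol; a zero-point-corrected energy holds the electronic energy and the zero-point energy of the harmonic vibrations.

The barriers in electronic energy are 13.9 kcal/mol for the trifluoromethoxy member and 9.8 kcal/mol for the difluoromethyl member; the difluoromethyl member's is the lower by 4.1 kcal/mol.

The trifluoromethoxy member comes to a barrier of 14.2 kcal/mol in the zero-point-corrected energy, the difluoromethyl member to one of 10.2 kcal/mol: the difluoromethyl member has the lower barrier, by 4.0 kcal/mol.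

From electronic energy to the zero-point-corrected energy the trifluoromethoxy member's barrier moves by +0.3 kcal/mol and the difluoromethyl member's by +0.4 kcal/mol; the difluoromethyl member's barrier less the trifluoromethoxy member's makes a gap of -4.1 kcal/mol before the change and of -4.0 kcal/mol after, a move of 0.1 kcal/mol.

With 35 pairs of 39 reactions of this class counted, 0.5 kcal/mol is the median size of a barrier's move and 0.1 kcal/mol that of a gap's; eight of ten gaps move by 0.4 kcal/mol or less; the order that is called in electronic energy, in 30 pairs, stands in the zero-point-corrected energy in 29, is turned round in none and is too close to call in 1; the count takes in this pair too.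

For a further pair of this class, the estimate of the gap in the zero-point-corrected energy is the gap in electronic energy, to within 0.4 kcal/mol in eight cases of ten; a single barrier is another matter: its median move, 0.5 kcal/mol, is at least twice the gap's, 0.1 kcal/mol; none of these numbers says how accurate the harmonic treatment is.

Here the gap moves by 0.1 kcal/mol, which is within the allowance of 0.4 kcal/mol; the order of the two holds, with the difluoromethyl member the lower in electronic energy as in the zero-point-corrected energy.

How often such an estimate holds was counted on some computed cases of the class; for further cases it may hold less often.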